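Start with the bonds that have to be made and broken in this step, `C[C:8](=O)[C@:7]1(C)[CH:9]=[CH:3][C:1](c2ccc(Cl)cc2)=[CH:6]1>>C[C:8](=O)[C@H:9]1[C:7](C)=[CH:6][C:1](c2ccc(Cl)cc2)=[CH:3]1`: C8-C9 has to be made, and C8-C7 has to be broken. The step drawn here, read from left to right, is a [1,5]-sigmatropic shift of an acyl group around a cyclopentadiene ring.

Let us take the reactant apart, and you can follow it with me on the labels. What is the ring? It is a five-membered carbocycle of C7, C9, C3, C1 and C6. C7 is its one saturated ring atom, a quaternary stereocentre, and it carries a methyl group and the acetyl group, whose carbonyl carbon is C8. What else does the ring carry? C1 bears a para-chlorophenyl group, and C9, C3 and C6 each bear one hydrogen. Two double bonds stand in the ring as drawn, C9-C3 and C1-C6, and C7 has C9 and C6 as its ring neighbours.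

Which atom does C8 reach, then? It reaches C9, the neighbour of C7 on the side of C3, and it keeps its oxygen and its methyl group. What is new in the product? C8-C9 is the new bond, and C9 is now the saturated ring atom and the stereocentre, bearing its hydrogen and the acetyl group. C7 keeps its methyl group, and C1 keeps its para-chlorophenyl group. C7-C6 rises to a double bond and C3-C1 rises to a double bond, while C9-C3 and C1-C6 each drop to a single bond.

Both barriers are electronic energies in the gas phase, counted from the reactant at its lowest located minimum, on geometries from B3LYP-D3(BJ)/def2-SVP. This step's barrier reads 18.8 kcal/mol at B3LYP-D3(BJ)/def2-SVP and 21.4 kcal/mol at ωB97M-V/def2-TZVP, a move by +2.6 kcal/mol. For that change the class's median is +2.2 kcal/mol over 60 steps computed alike; eight of ten lie between 0.0 kcal/mol and +3.2 kcal/mol; this step lies inside that span. Add the class's median to a barrier at B3LYP-D3(BJ)/def2-SVP: in eight of ten or more of these steps the sum lay within 2.2 kcal/mol of the barrier at ωB97M-V/def2-TZVP; on a next step of the class allow for as much. Tried on this step: 21.0 kcal/mol expected, 21.4 kcal/mol found at ωB97M-V/def2-TZVP: off by 0.4 kcal/mol, inside the allowance.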